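`C[S:3]C1CC1.Fc1cc(F)cc([C:5](=[O:1])[O:6][OH:8])c1`

Look at what sits around the reacting atoms, as drawn. S3 carries a methyl group and a cyclopropyl ring. On the other partner, C5 bears the carbonyl oxygen O1 and the peroxide oxygen O6; O6 is bonded to O8, and O8 carries H8. C5 stands on a benzene ring with two fluorines, each meta to C5. Here is the reaction: `C[S:3]C1CC1.Fc1cc(F)cc([C:5](=[O:1])[O:6][OH:8])c1>>C[S@@:3](C1CC1)=[O:8].Fc1cc(F)cc([C:5]([OH:1])=[O:6])c1`. As drawn, from left to right, this step is an oxidation of a sulfide or thiophene at sulfur by a peracid.

Which bonds must change? S3-O8 and H8-O1 form; O8-H8 and O8-O6 break. What would you expect from the structures alone? The forecaster reasoned that a sulfide sulfur should stay a good nucleophile even with the cyclopropyl ring on it. It expected the two fluorines to make the leaving group better and the peroxide oxygen more electrophilic. The barrier should therefore come out somewhat lower than for a peroxyacid without fluorines. The forecaster reasoned that a weak oxygen-oxygen single bond would give way to a strong sulfur-oxygen bond. It expected a strongly negative reaction energy.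

Now to the calculation. What follows is electronic energy at ωB97M-V/def2-TZVP on geometries from B3LYP-D3(BJ)/def2-SVP in the gas phase wherever nothing else is named, with each barrier counted from the separated molecules. How high is the saddle point? The calculation puts it at a barrier of 11.1 kcal/mol in electronic energy above the separated molecules at ωB97M-V/def2-TZVP//B3LYP-D3(BJ)/def2-SVP in the gas phase. As for the height, the blind forecast of 13.0 kcal/mol for the barrier in electronic energy above the separated molecules at ωB97M-V/def2-TZVP//B3LYP-D3(BJ)/def2-SVP in the gas phase lies 1.9 kcal/mol over the calculated value and counts as a hit.

But is that the barrier? So far you have met one kind of energy. Walk through the others. With zero-point energy the climb comes to a barrier of 11.2 kcal/mol in electronic energy with zero-point energy above the separated molecules at ωB97M-V/def2-TZVP//B3LYP-D3(BJ)/def2-SVP in the gas phase. Enthalpy shows a barrier of 11.2 kcal/mol in enthalpy above the separated molecules at ωB97M-V/def2-TZVP//B3LYP-D3(BJ)/def2-SVP in the gas phase. Next is the free energy of activation: the free-energy difference between the saddle point and the starting molecules, the quantity that enters the rate constant. The harmonic treatment gives a barrier of 23.0 kcal/mol in free energy (harmonic, 1 atm) above the separated molecules at ωB97M-V/def2-TZVP//B3LYP-D3(BJ)/def2-SVP in the gas phase. With the low modes handled after Grimme, you read a barrier of 24.5 kcal/mol in free energy (low modes after Grimme, 1 atm) above the separated molecules at ωB97M-V/def2-TZVP//B3LYP-D3(BJ)/def2-SVP in the gas phase. And the standard state? The harmonic figure becomes a barrier of 21.1 kcal/mol in free energy (harmonic, 1 M) above the separated molecules at ωB97M-V/def2-TZVP//B3LYP-D3(BJ)/def2-SVP in the gas phase. The Grimme figure becomes a barrier of 22.6 kcal/mol in free energy (low modes after Grimme, 1 M) above the separated molecules at ωB97M-V/def2-TZVP//B3LYP-D3(BJ)/def2-SVP in the gas phase.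

Now ask where the count begins. How far apart do the two zeros lie? Counted from the complex of the two partners the barrier in electronic energy at B3LYP-D3(BJ)/def2-SVP in the gas phase is 10.4 kcal/mol higher than counted from the separated molecules. The depth of the complex is no sharp number here: in a double-zeta basis close partners borrow each other's basis functions, and that lowers both the complex and the transition state by a few kcal/mol against the separated molecules. The electronic climb stands at a barrier of 17.2 kcal/mol in electronic energy above the complex of the two partners at ωB97M-V/def2-TZVP//B3LYP-D3(BJ)/def2-SVP in the gas phase. Its harmonic free-energy counterpart is a barrier of 18.0 kcal/mol in free energy (harmonic, 1 atm) above the complex of the two partners at ωB97M-V/def2-TZVP//B3LYP-D3(BJ)/def2-SVP in the gas phase. The Grimme treatment of the low modes gives a barrier of 17.4 kcal/mol in free energy (low modes after Grimme, 1 atm) above the complex of the two partners at ωB97M-V/def2-TZVP//B3LYP-D3(BJ)/def2-SVP in the gas phase.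

Where does the step lead? The step shows a reaction energy of -55.5 kcal/mol in electronic energy between the minima at the two ends of the path at ωB97M-V/def2-TZVP//B3LYP-D3(BJ)/def2-SVP in the gas phase. The same path shows a reaction energy of -45.3 kcal/mol in electronic energy between the minima at the two ends of the path at B3LYP-D3(BJ)/def2-SVP in the gas phase. The molecules show a reaction energy of -46.6 kcal/mol in electronic energy between the separate, relaxed molecules of the two sides at ωB97M-V/def2-TZVP//B3LYP-D3(BJ)/def2-SVP in the gas phase. The blind forecast of -55.0 kcal/mol for the reaction energy in electronic energy between the separate, relaxed molecules of the two sides at ωB97M-V/def2-TZVP//B3LYP-D3(BJ)/def2-SVP in the gas phase lies 8.4 kcal/mol under the calculated value.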